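Before any number, what do the structures themselves say? Here is the reaction as drawn: `CO[C:7](=[CH2:4])[CH-:8][N+:3]#[C:5]C1OCCO1>>CO[C:7]1=[CH:8][N:3]=[C:5](C2OCCO2)[CH2:4]1`. On the left, C7 carries a methoxy group and a double bond to the methylene end C4. Its other neighbour, C8, bears one hydrogen and the formal negative charge. C8 is joined to N3, which bears the formal positive charge. N3 is triply bonded to C5, and C5 carries the cyclic acetal group. On the right, the formal charges are gone and the molecule holds a new five-membered ring with one nitrogen in it. What has to change? C5-C4 forms, and it is the one new bond; nothing breaks as drawn. C7-C4 drops to a single bond, N3-C5 drops to a double bond, and C8-C7 rises to a double bond.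

As drawn, from left to right, this step is a 1,5-electrocyclisation of a C-vinyl nitrile ylide.

How high is the saddle point between these two ends? And once a figure stands there, what exactly is it a figure of: which method, which kind of energy, counted from where? A sceptic wants those terms named ahead of the value. What follows is electronic energy at ωB97M-V/def2-TZVP on geometries from B3LYP-D3(BJ)/def2-SVP in the gas phase, with each barrier counted from the reactant at its lowest located minimum, wherever nothing else is named. The climb from `C=C([CH-][N+]#CC1OCCO1)OC` to the saddle point comes to a barrier of 13.6 kcal/mol at ωB97M-V/def2-TZVP//B3LYP-D3(BJ)/def2-SVP in the gas phase, in electronic energy, above the reactant at its lowest located minimum.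

Does that figure depend on the method? The structures can be kept and only the energy method exchanged, and that is the test to make next. Level after level on the same structures (the saddle point and the minima on both sides, from B3LYP-D3(BJ)/def2-SVP), the barrier in electronic energy above the reactant at its lowest located minimum in the gas phase reads 14.3 kcal/mol at B3LYP-D3(BJ)/def2-SVP, 14.6 kcal/mol at M06-2X/6-31G(d), 15.2 kcal/mol at ωB97X-D/def2-TZVP and 13.6 kcal/mol at ωB97M-V/def2-TZVP. What does each exchange amount to, measured against the method that produced the geometries? Taking the pairs in turn, from B3LYP-D3(BJ)/def2-SVP to M06-2X/6-31G(d)//B3LYP-D3(BJ)/def2-SVP the barrier, counted from the reactant at its lowest located minimum, moves by 0.3 kcal/mol: the two values count as about the same; both barriers are in electronic energy in the gas phase. For the other pair, from B3LYP-D3(BJ)/def2-SVP to ωB97X-D/def2-TZVP//B3LYP-D3(BJ)/def2-SVP the barrier, counted from the reactant at its lowest located minimum, moves by 0.9 kcal/mol: the two values count as about the same; both barriers are in electronic energy in the gas phase.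

One question remains: where does the step lead? The step has a reaction energy of -45.0 kcal/mol at ωB97M-V/def2-TZVP//B3LYP-D3(BJ)/def2-SVP in the gas phase, in electronic energy, between the minima at the two ends of the path. The step shows a reaction energy of -37.7 kcal/mol at B3LYP-D3(BJ)/def2-SVP in the gas phase, in electronic energy, between the minima at the two ends of the path.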